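Two bonds have to form in `[CH:3]#[N+:1][CH2-:7].C[C:6]#[C:4]c1ccccc1Cl>>C[C:6]1=[C:4](c2ccccc2Cl)[CH2:7][N:1]=[CH:3]1`: C3-C6 and C7-C4. None has to break as drawn. C6-C4 and N1-C3 are each drawn triple on the left and double on the right. As drawn, from left to right, this step is a 1,3-dipolar cycloaddition of a nitrile ylide to an alkyne. Partner A is `[CH:3]#[N+:1][CH2-:7]`, which bears N1, C3 and C7, and partner B is `C[C:6]#[C:4]c1ccccc1Cl`, which bears C4 and C6.

Now the groups. C3 carries one hydrogen, and C7 is a methylene end. A methyl group sits on C6, and a chlorophenyl ring sits on C4. The ring drawn in the product has five atoms.

I start with geometry. How long are the forming bonds at the saddle point? The saddle point shows lengths of 2.32 Å for C3-C6 and 2.55 Å for C7-C4 at the transition state. I set the end of the path beside that. There I find C3-C6 measuring 1.48 Å at the product end of the path and C7-C4 measuring 1.51 Å.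

Next I want the progress of each bond. By bond order is meant the Wiberg bond order in the IAO basis, by charge the IAO charge. The forming bonds show a bond order of 0.26 for C3-C6 at the transition state and a bond order of 0.17 for C7-C4. C3-C6 stands at 23% of its change in bond order, and C7-C4 stands at 17% of its change in bond order. How evenly do they move? I get a synchronicity of 0.85 at the transition state. I also check the bonds already there. I find a bond order of 2.49 for C6-C4 at the transition state and a bond order of 1.51 for N1-C7. Where does this point lie on the path? The saddle point is early. How many stages does the path take? Along the path the bonds change in one stage.

Now the electrons. Which partner gives them? Partner A has given up 0.14 e of charge at the transition state, and partner B has taken up 0.14 e of charge at the transition state.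

Then I turn to energy. The level is B3LYP-D3(BJ)/def2-SVP in the gas phase and the energies are given in electronic energy, unless something else is named; a barrier is counted from the separated molecules. Which pair of frontier orbitals lies closer? The gap from the HOMO of partner B to the LUMO of partner A, 5.9 eV, is larger than the gap from the HOMO of partner A to the LUMO of partner B, 4.7 eV. What does it cost to bend each partner? Partner A needs 10.1 kcal/mol of electronic energy to distort partner A into its transition-state shape at B3LYP-D3(BJ)/def2-SVP in the gas phase. Partner B needs 8.6 kcal/mol of electronic energy to distort partner B into its transition-state shape at B3LYP-D3(BJ)/def2-SVP in the gas phase. What do the bent partners get back from each other? The calculation finds an electronic interaction energy of -12.6 kcal/mol between the two distorted partners at the transition state at B3LYP-D3(BJ)/def2-SVP in the gas phase.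

How high is the step? I arrive at a barrier of 6.0 kcal/mol above the separated molecules, in electronic energy at B3LYP-D3(BJ)/def2-SVP in the gas phase. Where does it end? The step closes with a -89.3 kcal/mol reaction energy between the separate, relaxed molecules of the two sides, in electronic energy at B3LYP-D3(BJ)/def2-SVP in the gas phase.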